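Look at which groups sit on the reacting atoms in `CN(C)C(=O)[C@@]1(C)C[C@H:3]2[CH:2]=[N:7][C@@H:8]1[N:6]=[N:5]2>>CN(C)C(=O)[C@@]1(C)C[CH:3]=[CH:2][N:7]=[CH:8]1.[N:5]#[N:6]`. C3 and C8 are the two bridgehead carbons of the cage. C3 carries N5 of the azo bridge, C2 of the imine bridge and a ring methylene. C8 carries N6, N7 and the quaternary carbon that holds a methyl group and the dimethylamide group. As drawn, from left to right, this step is a retro-Diels-Alder loss of dinitrogen from the bicyclic adduct of an azine and an alkene. Reading across the arrow, C3-N5 and N6-C8 break and dinitrogen leaves. In the ring that stays behind, C3-C2 rises to a double bond, C8-N7 rises to a double bond and N7-C2 drops to a single bond.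

Two questions come to mind at the drawing board: how high is the climb, and how much energy comes out? The forecaster reasoned that the imine bridge already in place would ease the loss of nitrogen, compared with a saturated azo cage. It reasoned that the new nitrogen triple bond and the release of the cage should outweigh the loss of two carbon-nitrogen single bonds. The forecaster expected a reaction that gives off energy. It expected only limited help from conjugation in the product ring.

Now for energies. Energies are given in electronic energy at ωB97M-V/def2-TZVP//B3LYP-D3(BJ)/def2-SVP in the gas phase, unless something else is named, and a barrier is counted from the reactant at its lowest located minimum. For the climb to the saddle point, the calculation gives an 11.3 kcal/mol barrier in electronic energy above the reactant at its lowest located minimum at ωB97M-V/def2-TZVP//B3LYP-D3(BJ)/def2-SVP in the gas phase. The blind forecast of 33.0 kcal/mol for the barrier in electronic energy above the reactant at its lowest located minimum at ωB97M-V/def2-TZVP//B3LYP-D3(BJ)/def2-SVP in the gas phase came out 21.7 kcal/mol too high.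

A barrier needs a starting point, and this reactant offers two. From the second one the climb comes to an 11.4 kcal/mol barrier in electronic energy above the minimum at the reactant end of the path at ωB97M-V/def2-TZVP//B3LYP-D3(BJ)/def2-SVP in the gas phase.

Keep the geometries, change the method, and the barrier moves. Keeping the structures of the saddle point and of the minima on both sides as B3LYP-D3(BJ)/def2-SVP gave them, the barrier in electronic energy above the reactant at its lowest located minimum in the gas phase is 7.9 kcal/mol at B3LYP-D3(BJ)/def2-SVP, 6.5 kcal/mol at B3LYP-D3(BJ)/def2-TZVP, 9.9 kcal/mol at M06-2X/def2-TZVP, 10.5 kcal/mol at PBE0-D3(BJ)/def2-TZVP and 11.3 kcal/mol at ωB97M-V/def2-TZVP. Set against the level of the geometries, going from B3LYP-D3(BJ)/def2-SVP to B3LYP-D3(BJ)/def2-TZVP//B3LYP-D3(BJ)/def2-SVP, in electronic energy in the gas phase, lowers the barrier, counted from the reactant at its lowest located minimum, by 1.4 kcal/mol. Next, going from B3LYP-D3(BJ)/def2-SVP to M06-2X/def2-TZVP//B3LYP-D3(BJ)/def2-SVP, in electronic energy in the gas phase, raises the barrier, counted from the reactant at its lowest located minimum, by 2.0 kcal/mol. Last, going from B3LYP-D3(BJ)/def2-SVP to PBE0-D3(BJ)/def2-TZVP//B3LYP-D3(BJ)/def2-SVP, in electronic energy in the gas phase, raises the barrier, counted from the reactant at its lowest located minimum, by 2.6 kcal/mol.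

The path ends with a reaction energy of -36.3 kcal/mol in electronic energy between the minima at the two ends of the path at ωB97M-V/def2-TZVP//B3LYP-D3(BJ)/def2-SVP in the gas phase. Its geometry level gives a reaction energy of -33.9 kcal/mol in electronic energy between the minima at the two ends of the path at B3LYP-D3(BJ)/def2-SVP in the gas phase. The separate molecules show a reaction energy of -35.2 kcal/mol in electronic energy between the separate, relaxed molecules of the two sides at ωB97M-V/def2-TZVP//B3LYP-D3(BJ)/def2-SVP in the gas phase. The blind forecast of -42.0 kcal/mol for the reaction energy in electronic energy between the separate, relaxed molecules of the two sides at ωB97M-V/def2-TZVP//B3LYP-D3(BJ)/def2-SVP in the gas phase came out 6.8 kcal/mol too low.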